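Two bonds change in `COCc1cccc[n:9]1.C1CC1[CH2:5][Cl:8]>>COCc1cccc[n+:9]1[CH2:5]C1CC1.[Cl-:8]`: N9-C5 forms and C5-Cl8 breaks. The step drawn here, read from left to right, is a Menshutkin-type alkylation of an azine at nitrogen by an alkyl halide. Reading the drawing as a synthetic chemist, I see a six-membered ring with a methoxymethyl side chain in one partner and an alkyl chloride with a three-membered ring in the other. N9 is the ring nitrogen, bonded to the carbon that bears the side chain. C5 is the methylene carbon between the cyclopropyl group and Cl8. Two neutral molecules go in; a cation with its formal charge on N9 and a chloride ion come out.

With a step like this, I want one number: how high is the barrier? That number means little until it comes with its conditions. From which zero is it counted? How far does it move when the method changes on the same geometries? How far does it move with the medium?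

The level is ωB97M-V/def2-TZVP//B3LYP-D3(BJ)/ma-def2-SVP (with p functions on hydrogen) in a conductor-like polarizable continuum model of acetonitrile and the energies are given in electronic energy, unless something else is named; a barrier is counted from the separated molecules; the geometries were optimised in that medium too. For the step as drawn, the calculation gives a barrier of 19.1 kcal/mol in electronic energy above the separated molecules at ωB97M-V/def2-TZVP//B3LYP-D3(BJ)/ma-def2-SVP (with p functions on hydrogen) in a conductor-like polarizable continuum model of acetonitrile.

That zero has the two molecules apart from each other. The same saddle point carries a barrier of 24.0 kcal/mol in electronic energy above the complex of the two partners at ωB97M-V/def2-TZVP//B3LYP-D3(BJ)/ma-def2-SVP (with p functions on hydrogen) in a conductor-like polarizable continuum model of acetonitrile.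

The two zeros can also be compared with the method that produced the geometries. Counted from the complex of the two partners the barrier in electronic energy at B3LYP-D3(BJ)/ma-def2-SVP (with p functions on hydrogen) in a conductor-like polarizable continuum model of acetonitrile is 5.7 kcal/mol higher than counted from the separated molecules. Keep basis-set superposition in mind: with a double-zeta basis, partners that sit close use each other's basis functions, so the complex and the saddle point both come out a few kcal/mol too low relative to the separated molecules.

Next comes the method, with the structures held fixed. On the geometries optimised at B3LYP-D3(BJ)/ma-def2-SVP (with p functions on hydrogen), the saddle point's and those of the minima on both sides, the barrier in electronic energy above the separated molecules in a conductor-like polarizable continuum model of acetonitrile comes to 10.1 kcal/mol at B3LYP-D3(BJ)/ma-def2-SVP (with p functions on hydrogen), 13.4 kcal/mol at B3LYP-D3(BJ)/def2-TZVP, 18.0 kcal/mol at PBE0-D3(BJ)/def2-TZVP, 18.6 kcal/mol at ωB97X-D/def2-TZVP and 19.1 kcal/mol at ωB97M-V/def2-TZVP.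

Charged products from neutral reactants make a chemist ask about the solvent. How far does the medium shift the barrier? Start with the medium of the geometries: going from the gas phase to a conductor-like polarizable continuum model of acetonitrile at B3LYP-D3(BJ)/ma-def2-SVP (with p functions on hydrogen), both on the geometries optimised in a conductor-like polarizable continuum model of acetonitrile, in electronic energy, lowers the barrier, counted from the separated molecules, by 10.3 kcal/mol. Alongside it, going from the gas phase to a conductor-like polarizable continuum model of dichloromethane at B3LYP-D3(BJ)/ma-def2-SVP (with p functions on hydrogen), both on the geometries optimised in a conductor-like polarizable continuum model of acetonitrile, in electronic energy, lowers the barrier, counted from the separated molecules, by 9.1 kcal/mol. The third medium completes the set: going from the gas phase to a conductor-like polarizable continuum model of water at B3LYP-D3(BJ)/ma-def2-SVP (with p functions on hydrogen), both on the geometries optimised in a conductor-like polarizable continuum model of acetonitrile, in electronic energy, lowers the barrier, counted from the separated molecules, by 10.5 kcal/mol.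

Where does the step lead? The path shows a reaction energy of -18.1 kcal/mol in electronic energy between the minima at the two ends of the path at B3LYP-D3(BJ)/ma-def2-SVP (with p functions on hydrogen) in a conductor-like polarizable continuum model of acetonitrile. The step has a reaction energy of -10.5 kcal/mol in electronic energy between the minima at the two ends of the path at ωB97M-V/def2-TZVP//B3LYP-D3(BJ)/ma-def2-SVP (with p functions on hydrogen) in a conductor-like polarizable continuum model of acetonitrile.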